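`COC[N:5]=[N+:6]=[N-:2].CN(C)[CH:4]=[CH2:3]`

Notes to self on the azide plus enamine cycloaddition. Bonds to make: N5-C3 and N2-C4, both new bonds. Nothing breaks outright as drawn. The full labelled equation is `COC[N:5]=[N+:6]=[N-:2].CN(C)[CH:4]=[CH2:3]>>COC[N:5]1[N:6]=[N:2][C@@H:4](N(C)C)[CH2:3]1`.

Reading the structures. The azide `COC[N:5]=[N+:6]=[N-:2]` carries a methoxymethyl group on N5; N6 is the middle nitrogen with the formal positive charge, and N2 is the terminal nitrogen with the formal negative charge. The alkene partner `CN(C)[CH:4]=[CH2:3]` has the dimethylamino group on C4, and C3 is the unsubstituted methylene end. In the product `COC[N:5]1[N:6]=[N:2][C@@H:4](N(C)C)[CH2:3]1` the substituted nitrogen N5 is joined to the methylene carbon C3, and the terminal nitrogen N2 is joined to C4, the carbon that bears the dimethylamino group. C3-C4 drops to a single bond, and so does N5-N6. The product ring has five members: N5, N6, N2, C4, C3. At the transition state the reacting atoms form a ring of five atoms as well.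

Questions to carry along the path. How many stages does the path have? Where on it does the transition state lie? Which of the two new bonds has come further at the top, if either? How high is the climb, and where does the energy stand at the product end?

Conventions, so I do not trip over them later: barriers are counted from the complex of the two partners; unless something else is named they are given in electronic energy, in the gas phase, at B3LYP-D3(BJ)/def2-SVP. Also, by bond order is meant the Wiberg bond order in the IAO basis, by charge the IAO charge.

On the overall shape, the path has a single stage. Now walk it from the reactant end. The thing to look at on the way up is the pair of nitrogen-carbon distances and what bond order each already carries. In the calculation, at 24% of the stretch of the path in which the bonds change the electronic energy at B3LYP-D3(BJ)/def2-SVP in the gas phase is 20.5 kcal/mol above the complex of the two partners, with N5-C3 at 2.29 Å (bond order 0.16), N2-C4 at 2.47 Å (0.14).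

Next question is where the top is. The computed path says that the transition state lies at 46% of the stretch of the path in which the bonds change, and judged by how far the bond changes have come, the transition state is early. As for the two new bonds against each other, at the transition state, N5-C3 and N2-C4 are about equally far along.

Height of the climb: the path's own top corresponds to a barrier in electronic energy above the complex of the two partners at B3LYP-D3(BJ)/def2-SVP in the gas phase that comes to 24.3 kcal/mol. A single-point energy on the same geometries gives a barrier in electronic energy above the complex of the two partners at ωB97M-V/def2-TZVP//B3LYP-D3(BJ)/def2-SVP in the gas phase that comes to 28.7 kcal/mol.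

Past the top, the midpoints of the two bond changes are worth writing down: N5-C3 is half changed at 54% of the stretch of the path in which the bonds change, and N2-C4 is half changed at 58% of that stretch.

What remains is the product end. Look again at the same two distances and bond orders, and at the sign of the energy against the complex. For the optimised path, at 99% of the stretch of the path in which the bonds change the electronic energy at B3LYP-D3(BJ)/def2-SVP in the gas phase is 8.1 kcal/mol below the complex of the two partners, with N5-C3 at 1.51 Å (bond order 0.95), N2-C4 at 1.64 Å (0.86).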